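`C[C:1]#[N+:6][S-:5].CC(C)(C)[C:3]#[CH:9]`

A methyl group sits on C1 of `C[C:1]#[N+:6][S-:5]`, and a triple bond joins C1 to N6, which in turn is bonded to S5. As drawn, N6 carries a formal positive charge and S5 a formal negative charge, so the molecule as a whole is neutral. The methyl group is the only substituent on this chain of three atoms: N6 and S5 bear no further group. The partner, `CC(C)(C)[C:3]#[CH:9]`, has a terminal triple bond between C3 and C9. A tert-butyl group stands on C3, attached through its central quaternary carbon, which holds three methyl groups. C9 bears a single hydrogen. The reacting atoms are therefore the two ends of the chain, C1 and S5, and the two carbons of the triple bond, C3 and C9. The whole change is written `C[C:1]#[N+:6][S-:5].CC(C)(C)[C:3]#[CH:9]>>CC(C)(C)[c:3]1[c:1](C)[n:6][s:5][cH:9]1`. Two bonds form in this step: C1-C3 joins the carbon bearing the methyl group to the carbon bearing the tert-butyl group, and S5-C9 joins the sulfur to the carbon bearing the hydrogen. In a drawing of the product with alternating double bonds, C1-N6 and C3-C9 are double bonds, and each was drawn as a triple bond in its reactant. The bond between N6 and S5 remains in place. The product, `C[c:1]1[n:6][s:5][cH:9][c:3]1C(C)(C)C`, is a five-membered ring of one sulfur, one nitrogen and three carbons, and it contains every atom of the two reactants. Going round this ring, the order of atoms is S5, N6, C1, C3, C9, and then back to S5. The methyl group stays on C1, now the ring carbon beside N6. The tert-butyl group stays on C3, the neighbouring ring carbon. The hydrogen stays on C9, the ring carbon beside S5. The two alkyl groups thus end up on adjacent ring carbons, and the sulfur and nitrogen stand directly bonded on the opposite side of the ring.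

For this reaction's class there is a card, counted over 59 reactions that we computed ourselves; as drawn, each is a 1,3-dipolar cycloaddition of a nitrile sulfide to an alkyne, and each has a path that joins its two ends; all of them vary in the group on the nitrile sulfide's carbon and in the group on the triple bond. The level is ωB97M-V/def2-TZVP//B3LYP-D3(BJ)/def2-SVP in the gas phase, the energies are electronic, and a barrier counts from the separated molecules. The card's barriers have a median of 6.8 kcal/mol; eight of ten lie between 5.0 kcal/mol and 13.3 kcal/mol. The card's test on itself: each member is left out in turn and given the median of the others; the mean absolute error is 3.2 kcal/mol, and 37% of the estimates lie within two kcal/mol. The card's estimate for this reaction, made without it, comes to 6.8 kcal/mol. The calculation gives a barrier of 16.6 kcal/mol. Against the card's middle eight tenths this barrier lies over the span's upper end. The estimate came out 9.8 kcal/mol too low, a miss larger than the card's mean error of 3.2 kcal/mol. At the saddle point, C1-C3: between 2.31 Å and 2.45 Å in eight of ten of the card's reactions, 2.40 Å by the card's estimate, 2.45 Å in the calculation; S5-C9: between 2.55 Å and 2.75 Å in eight of ten of the card's reactions, 2.65 Å by the card's estimate, 2.62 Å in the calculation. By how far its bonds have changed, this is an early transition state.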